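I start with the ring of atoms in which the bonds change, and to find it I write the step down: `c1ccc([N+:7](=[CH2:4])[O-:2])cc1.Brc1ccc([C:9]#[CH:1])cc1>>Brc1ccc([C:9]2=[CH:1][O:2][N:7](c3ccccc3)[CH2:4]2)cc1`.

The step drawn here, read from left to right, is a 1,3-dipolar cycloaddition of a nitrone to an alkyne.

Left side first. In `[CH2:4]=[N+:7]([O-:2])c1ccccc1` the methylene carbon C4 is double-bonded to N7. N7 carries the phenyl ring and a formal plus charge. O2 is bonded to N7 and carries a formal minus charge. In `[CH:1]#[C:9]c1ccc(Br)cc1` a triple bond joins C9 to C1. C9 carries the bromophenyl ring, and C1 carries a hydrogen.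

Now the right side, `Brc1ccc([C:9]2=[CH:1][O:2][N:7](c3ccccc3)[CH2:4]2)cc1`. C4 is bonded to C9, and O2 is bonded to C1. Two bonds form: C4-C9 and O2-C1. C4-N7 drops to a single bond. C9-C1 drops to a double bond. The formal charges on N7 and O2 are gone. I walk the atoms: C4, N7, O2, C1, C9, and back to C4. At the saddle point these reacting atoms form a ring of five atoms.

The drawing gives me atoms and bonds. Energies need the calculation. The saddle point and the minima on both sides were optimised at B3LYP-D3(BJ)/def2-SVP. Every other level is a single point on those geometries. So three questions are open. What does each of the other levels do to the barrier? How high is the barrier at each level? What reaction energy belongs to each level?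

The level is B3LYP-D3(BJ)/def2-SVP in the gas phase, the energies are given in electronic energy and a barrier is counted from the separated molecules, unless something else is named.

I take the shifts one at a time, and I begin with the same functional on another basis set. From B3LYP-D3(BJ)/def2-SVP to B3LYP-D3(BJ)/def2-TZVP//B3LYP-D3(BJ)/def2-SVP the barrier, counted from the separated molecules, rises by 4.2 kcal/mol; both barriers are in electronic energy in the gas phase.

Now the basis set stays and the functional changes. From B3LYP-D3(BJ)/def2-SVP to PBE0-D3(BJ)/def2-SVP//B3LYP-D3(BJ)/def2-SVP the barrier, counted from the separated molecules, falls by 1.6 kcal/mol; both barriers are in electronic energy in the gas phase.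

One more functional on that basis set. From B3LYP-D3(BJ)/def2-SVP to ωB97X-D/def2-SVP//B3LYP-D3(BJ)/def2-SVP the barrier, counted from the separated molecules, rises by 2.5 kcal/mol; both barriers are in electronic energy in the gas phase.

That settles the shifts. Now I turn to the barriers themselves, in the same order. On the geometries optimised at B3LYP-D3(BJ)/def2-SVP, the saddle point's and those of the minima on both sides, the barrier in electronic energy above the separated molecules in the gas phase comes to 5.9 kcal/mol at B3LYP-D3(BJ)/def2-SVP, 10.1 kcal/mol at B3LYP-D3(BJ)/def2-TZVP, 4.3 kcal/mol at PBE0-D3(BJ)/def2-SVP and 8.4 kcal/mol at ωB97X-D/def2-SVP.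

Now the reaction energies, again in that order. For the step as drawn I write down a -55.2 kcal/mol reaction energy at B3LYP-D3(BJ)/def2-SVP in the gas phase, in electronic energy, between the separate, relaxed molecules of the two sides. Next I note a -46.6 kcal/mol reaction energy at B3LYP-D3(BJ)/def2-TZVP//B3LYP-D3(BJ)/def2-SVP in the gas phase, in electronic energy, between the separate, relaxed molecules of the two sides. Then comes a -63.2 kcal/mol reaction energy at PBE0-D3(BJ)/def2-SVP//B3LYP-D3(BJ)/def2-SVP in the gas phase, in electronic energy, between the separate, relaxed molecules of the two sides. The list closes with a -60.2 kcal/mol reaction energy at ωB97X-D/def2-SVP//B3LYP-D3(BJ)/def2-SVP in the gas phase, in electronic energy, between the separate, relaxed molecules of the two sides.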